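On the reactant side stand methyl isocyanate and an enamine whose double bond carries two methyl groups at one carbon and an amino group at the other: `C[N:3]=[C:9]=O.C[C:7](C)=[CH:5]N>>C[N:3]1[C:9](=O)[C:7](C)(C)[CH:5]1N`. The product is a four-membered lactam ring. Two bonds form, C9-C7 and N3-C5. In the calculation where the path begins, the two partners lie side by side in one complex.

The Wiberg bond orders (IAO basis, at B3LYP-D3(BJ)/def2-SVP) of the bonds that change, each at the reactant end of the path, at the transition state and at the product end: C9-C7 0.00, 0.65, 0.90; N3-C5 0.00, 0.08, 0.93; C7-C5 1.77, 1.17, 0.93; N3-C9 2.02, 1.53, 1.19. C9-C7 joins the isocyanate carbon to the dimethyl-bearing carbon of the enamine, and N3-C5 joins the methylated nitrogen to the carbon that holds the amino group; of the bonds that form or break, C9-C7, which forms, has come furthest at the transition state, 72% of its change in bond order, and N3-C5, which forms, least, 8%. A synchronicity of 1 would mean that the bonds that form or break (C9-C7 and N3-C5) have all gone through the same share of their change in bond order at the transition state; it is 0.20, and the bonds that only change their order are not counted in it.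

Again reactant end, transition state, product end of the path: the labelled atoms' IAO charges, at B3LYP-D3(BJ)/def2-SVP, in e: C7 -0.06, -0.02, -0.01; C5 -0.06, 0.14, 0.10; N3 -0.29, -0.50, -0.22; C9 0.49, 0.39, 0.41. N3 is the isocyanate nitrogen, with its methyl group on one side and the carbonyl carbon C9 on the other, and at the transition state N3 is more negative than at the reactant end of the path, by 0.21 e, and than at the product end, by 0.28 e. C5 is the enamine carbon bonded to one hydrogen and to the amino nitrogen, and the largest shift toward positive charge among the labelled atoms on the way to the transition state is C5's: 0.20 e. The Wiberg orders of an atom's own changing bonds, summed at the reactant end of the path, then at the transition state, then at the product end: N3 (N3-C5 and N3-C9): 2.02, 1.61, 2.12, with its lowest value at the transition state; C5 (N3-C5 and C7-C5): 1.77, 1.25, 1.86, with its lowest value at the transition state. Lowest at the transition state, by 0.10 or more against both ends, in 95, neither lowest nor highest by that much in 5, highest in 0: that is how the sum of the orders of an atom's changing bonds stands in every 100 labelled atoms, in the steps computed for this set as this one was, that have two or more such bonds and are more negative at the transition state than at either end of the path; N3 is among the 95 with the lowest sum at the transition state. For closing the ring of four reacting atoms the calculation gives a barrier in electronic energy above the separated molecules at ωB97M-V/def2-TZVP//B3LYP-D3(BJ)/def2-SVP in the gas phase that comes to 17.4 kcal/mol.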